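What exactly is "the barrier" of this step, if one saddle point can carry several numbers?

Let's take it slowly, and start with what sits on the reacting atoms in `C[Si:4](C)(C)[C:1](c1cccc(C#N)c1)=[O:9]>>C[Si:4](C)(C)[O:9][C:1]c1cccc(C#N)c1`. On the left, Si4 carries three methyl groups and is bound to C1, which also bears the aryl ring and a double bond to O9. The ring carries a cyano group meta to C1. On the right, Si4 sits on O9, and C1 has just the ring and O9 as neighbours. So Si4-O9 forms, Si4-C1 breaks, and C1-O9 drops to a single bond.

The step drawn here, read from left to right, is a 1,2-shift of silicon from carbon to oxygen in an acylsilane.

From the structures one would expect silicon to bridge C1 and O9 at the saddle point. The forecaster reasoned that the new bond to oxygen should repay much of the cost of the lost carbonyl pi bond. Because a carbene still forms, the step should stay uphill. The forecaster thought the oxygen lone pair and the aryl ring should stabilise C1. The forecaster judged the meta cyano group to be roughly a wash. The forecaster expected a barrier typical of silyl shifts onto carbonyl oxygen and an uphill reaction for a stabilised but genuine carbene.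

Before we quote anything, we need a convention: the level is ωB97M-V/def2-TZVP//B3LYP-D3(BJ)/def2-SVP in the gas phase and the energies are given in electronic energy, unless something else is named; a barrier is counted from the reactant at its lowest located minimum. On that footing, the calculation gives a barrier of 29.5 kcal/mol in electronic energy above the reactant at its lowest located minimum at ωB97M-V/def2-TZVP//B3LYP-D3(BJ)/def2-SVP in the gas phase.

The blind forecast of 31.0 kcal/mol for the barrier in electronic energy above the reactant at its lowest located minimum at ωB97M-V/def2-TZVP//B3LYP-D3(BJ)/def2-SVP in the gas phase lies 1.5 kcal/mol over the calculated value and counts as a hit.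

Now walk through the kinds of energy, one at a time. The first correction is zero-point energy, and the climb stands at a barrier of 28.5 kcal/mol in electronic energy with zero-point energy above the reactant at its lowest located minimum at ωB97M-V/def2-TZVP//B3LYP-D3(BJ)/def2-SVP in the gas phase. On the geometry's own level, going from electronic energy to electronic energy with zero-point energy at B3LYP-D3(BJ)/def2-SVP in the gas phase moves the barrier, counted from the reactant at its lowest located minimum, by 1.0 kcal/mol, which counts as about the same.

Next comes enthalpy, with a barrier of 28.1 kcal/mol in enthalpy above the reactant at its lowest located minimum at ωB97M-V/def2-TZVP//B3LYP-D3(BJ)/def2-SVP in the gas phase. Going from electronic energy to enthalpy at B3LYP-D3(BJ)/def2-SVP in the gas phase lowers the barrier, counted from the reactant at its lowest located minimum, by 1.4 kcal/mol.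

Free energy comes after that, with a barrier of 28.8 kcal/mol in free energy (harmonic, 1 atm) above the reactant at its lowest located minimum at ωB97M-V/def2-TZVP//B3LYP-D3(BJ)/def2-SVP in the gas phase. Going from electronic energy to free energy (harmonic, 1 atm) at B3LYP-D3(BJ)/def2-SVP in the gas phase moves the barrier, counted from the reactant at its lowest located minimum, by 0.7 kcal/mol, which counts as about the same. The low modes can be treated differently, and that version shows a barrier of 28.8 kcal/mol in free energy (low modes after Grimme, 1 atm) above the reactant at its lowest located minimum at ωB97M-V/def2-TZVP//B3LYP-D3(BJ)/def2-SVP in the gas phase.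

A standard state tells you the concentration or pressure at which every dissolved species is counted when its free energy is written down. Switching the state, the harmonic treatment shows a barrier of 28.8 kcal/mol in free energy (harmonic, 1 M) above the reactant at its lowest located minimum at ωB97M-V/def2-TZVP//B3LYP-D3(BJ)/def2-SVP in the gas phase. The Grimme treatment shows a barrier of 28.8 kcal/mol in free energy (low modes after Grimme, 1 M) above the reactant at its lowest located minimum at ωB97M-V/def2-TZVP//B3LYP-D3(BJ)/def2-SVP in the gas phase.

Now hold the geometries still and change the level of theory. With the saddle point and the minima on both sides kept as optimised at B3LYP-D3(BJ)/def2-SVP, the barrier in electronic energy above the reactant at its lowest located minimum in the gas phase comes to 36.2 kcal/mol at B3LYP-D3(BJ)/def2-SVP, 29.9 kcal/mol at M06-2X/def2-TZVP, 36.2 kcal/mol at ωB97X-D/def2-SVP and 29.5 kcal/mol at ωB97M-V/def2-TZVP. Set against B3LYP-D3(BJ)/def2-SVP, M06-2X/def2-TZVP//B3LYP-D3(BJ)/def2-SVP lowers the barrier, counted from the reactant at its lowest located minimum, by 6.3 kcal/mol, both in electronic energy in the gas phase. Set against B3LYP-D3(BJ)/def2-SVP, ωB97X-D/def2-SVP//B3LYP-D3(BJ)/def2-SVP moves the barrier, counted from the reactant at its lowest located minimum, by 0.0 kcal/mol, which counts as about the same, both in electronic energy in the gas phase.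

That leaves the question of where the step leads. The step carries a 21.2 kcal/mol reaction energy in electronic energy between the minima at the two ends of the path at ωB97M-V/def2-TZVP//B3LYP-D3(BJ)/def2-SVP in the gas phase. The same path shows a 27.6 kcal/mol reaction energy in electronic energy between the minima at the two ends of the path at B3LYP-D3(BJ)/def2-SVP in the gas phase. The step also has a 21.7 kcal/mol reaction energy in electronic energy between the separate, relaxed molecules of the two sides at ωB97M-V/def2-TZVP//B3LYP-D3(BJ)/def2-SVP in the gas phase.

The blind forecast of 17.0 kcal/mol for the reaction energy in electronic energy between the separate, relaxed molecules of the two sides at ωB97M-V/def2-TZVP//B3LYP-D3(BJ)/def2-SVP in the gas phase lies 4.7 kcal/mol under the calculated value.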